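Exam question: which bonds change in the step `C[C:4]#[N+:6][S-:2].FC(F)(F)[C:9]#[CH:3]>>C[c:4]1[n:6][s:2][cH:3][c:9]1C(F)(F)F`, and what does its barrier come to in two kinds of calculation?

As drawn, from left to right, this step is a 1,3-dipolar cycloaddition of a nitrile sulfide to an alkyne.

Two bonds have to be made, C4-C9 and S2-C3, and the triple bonds C4-N6 and C9-C3 have to end up as bonds of a ring. The nitrile sulfide `C[C:4]#[N+:6][S-:2]` brings a chain of three atoms, C4, N6 and S2. C4 carries the methyl group and is triply bonded to N6. N6 bears a formal positive charge, and S2, bonded to N6 alone, bears a formal negative charge. C4 and S2 are the two ends of this chain, and these ends are the atoms that take up new bonds; N6, between them, takes up none.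

The alkyne `[CH:3]#[C:9]C(F)(F)F` brings its two carbons, joined by the triple bond C9-C3. C9 carries the trifluoromethyl group. C3 carries one hydrogen and stands at the end of the molecule.

As drawn, C4 pairs with C9, so the two carbons that bear the substituents end up bonded to each other, and S2 pairs with C3, the carbon that bears the hydrogen.

The product `C[c:4]1[n:6][s:2][cH:3][c:9]1C(F)(F)F` holds a new five-membered ring of C4, N6, S2, C3 and C9, and the formal charges are gone. In this ring C4 keeps the methyl group, C9 the trifluoromethyl group and C3 its hydrogen. Every atom of the two reactants is found in the product.

The geometries come from B3LYP-D3(BJ)/def2-SVP; the barriers, electronic energies in the gas phase, count from the complex of the two partners. Counted from the separated molecules this step's barrier at B3LYP-D3(BJ)/def2-SVP is 1.2 kcal/mol: the two first bind to a complex 8.4 kcal/mol below them, and it is from that complex that the climb to the saddle point starts; so the barriers here count from it. One caution: in a basis of this size each partner borrows the other's basis functions once the two are close, which lowers the complex and the transition state by a few kcal/mol against the separated molecules (basis-set superposition). This step's barrier is 9.6 kcal/mol at B3LYP-D3(BJ)/def2-SVP and 12.1 kcal/mol at ωB97M-V/def2-TZVP: it moves by +2.5 kcal/mol. Over 363 steps of the class, computed alike, that change has a median of +2.1 kcal/mol; its middle eight tenths run from +0.8 kcal/mol to +3.1 kcal/mol: this step lies inside that span. What to allow for on a next step of this class computed alike: 1.3 kcal/mol around the barrier at B3LYP-D3(BJ)/def2-SVP with the class's median added, as in eight of ten or more of these steps. For this step the sum is 11.7 kcal/mol and the barrier at ωB97M-V/def2-TZVP 12.1 kcal/mol: 0.4 kcal/mol apart, within the allowance; taken as it is, the barrier at B3LYP-D3(BJ)/def2-SVP misses that at ωB97M-V/def2-TZVP by 2.5 kcal/mol; this step is itself among the 363 steps counted.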